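The reactant `N#C[C@H:3]([OH:1])[CH2:8][NH2:4]` is a short chain. C3 carries a cyano group, a hydrogen and the hydroxyl group made of O1 and H1. Its neighbour C8 is a methylene carbon, and C8 carries the amino nitrogen N4, on which H4 sits. The products are `N#C[CH:3]=[O:1]`, `[CH2:8]=[NH:4]` and `[H][H]`. To get from one side to the other, three bonds are given up and one is made. C8-C3 breaks, which separates the two carbon fragments. O1-H1 breaks and N4-H4 breaks, which frees the two hydrogen atoms. H4-H1 forms, which gives dihydrogen. In the drawn products C3-O1 rises to a double bond and N4-C8 rises to a double bond. The reacting atoms O1, H1, H4, N4, C8 and C3 close a ring of six atoms at the transition state.

What would one expect from these structures alone? The forecaster reasoned that expelling dihydrogen should be costly, since two polar bonds to hydrogen would have to turn into one nonpolar bond with scant stabilisation of charge. It thought that the cyano group on C3 would ease the release of H1 and would stabilise the growing carbonyl group, though the second idea is probably mistaken, since a cyano group tends to destabilise an attached carbonyl group. It also thought that the lone pair on N4 could push toward C8 as the carbon-carbon bond lengthened. Even with this help the forecaster expected a high barrier. On the sequence, the forecaster argued that the light hydrogen atoms should move before the heavy atoms, so that O1-H1 would be stretched before C8-C3 had given way. The forecaster pictured a path in two stages over one saddle, with hydrogen transfer expected to come before the cleavage of the carbon-carbon bond. The forecaster judged that bond breaking would push the transition state past the middle, and it thought that the waiting carbon-carbon bond would hold it back, so it guessed a central transition state.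

Two conventions are needed for following the path: energies are given in electronic energy at B3LYP-D3(BJ)/def2-SVP in the gas phase, unless something else is named, and a barrier is counted from the minimum at the reactant end of the path, and by bond order is meant the Wiberg bond order in the IAO basis. The place to start is the reactant end of the stretch, where the four bonds of the ring that break or form can be inspected one by one. 1% into the stretch of the path in which the bonds change, the electronic energy at B3LYP-D3(BJ)/def2-SVP in the gas phase stands at 31.5 kcal/mol above the minimum at the reactant end of the path; H4-H1 is 1.82 Å long (bond order 0.01), N4-H4 is 1.02 Å long (0.91), C8-C3 is 2.08 Å long (0.73), O1-H1 is 0.98 Å long (0.84). The next thing to look at is the pair of hydrogen atoms and the distance between them, near the middle of the stretch. 51% into that stretch the energy stands at 82.8 kcal/mol; H4-H1 is 1.05 Å long (bond order 0.29), N4-H4 is 1.27 Å long (0.55), C8-C3 is 2.39 Å long (0.36), O1-H1 is 1.30 Å long (0.48). Where does the saddle lie relative to this point? The calculation gives that the transition state comes at 57% of the stretch of the path in which the bonds change. On its position, the blind forecast that the transition state would be central holds: judged by how far the bond changes have come, the transition state is central.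

How do the two bonds from the heteroatoms to hydrogen behave relative to one another? The calculation gives that along the path O1-H1 and N4-H4 change together. At the saddle itself, C8-C3 is further along than H4-H1 at the transition state. On the sequence of the hydroxyl bond and the carbon-carbon bond, the blind forecast that O1-H1 would change before C8-C3 along the path has the numbers leaning against it: they put C8-C3 ahead, though not by enough on every measure for a firm call. On the shape of the path, the forecast that the path would run in two stages does not hold: along the path the bonds change in one stage.

How high is the top? The calculation gives an 85.3 kcal/mol barrier in electronic energy above the minimum at the reactant end of the path at B3LYP-D3(BJ)/def2-SVP in the gas phase. On the same geometries the calculation gives a 98.7 kcal/mol barrier in electronic energy above the minimum at the reactant end of the path at ωB97M-V/def2-TZVP//B3LYP-D3(BJ)/def2-SVP in the gas phase. On the height, the blind forecast of 63.0 kcal/mol for the barrier in electronic energy above the minimum at the reactant end of the path at B3LYP-D3(BJ)/def2-SVP in the gas phase came out 22.3 kcal/mol too low.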